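`c1cc([C:1]([CH2:9][CH2:6][CH:3]=[CH2:2])=[CH2:7])ccn1`

The molecule is `C=CCCC(=C)c1ccncc1`, a chain of six carbons with a terminal double bond at each end of the reacting array. C1 carries a pyridine ring, attached through the ring carbon opposite the nitrogen, and is doubly bonded to the methylene C7. C3 carries only hydrogen and is doubly bonded to the methylene C2. The two methylene groups C9 and C6 link the two alkene units. With labels the step is `c1cc([C:1]([CH2:9][CH2:6][CH:3]=[CH2:2])=[CH2:7])ccn1>>c1cc([C:1](=[CH2:9])[CH2:7][CH2:2][CH:3]=[CH2:6])ccn1`. C2-C7 forms and C6-C9 breaks. C9-C1 and C3-C6 each rise to a double bond, while C1-C7 and C2-C3 each drop to a single bond. The reacting atoms form a ring of six atoms at the transition state, and its shape is a boat.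

The forecaster reasoned that the boat shape would cost energy against a chair, since the two three-carbon units would lie eclipsed over one another. It reasoned that C1 would carry radical-like character at the transition state and that the pyridine ring should spread it out, so the barrier was expected to come below that of the unsubstituted diene. The ring nitrogen was expected to add only a slight further help. The forecaster reasoned that the product would be the same molecule with its atoms permuted, so the two sides should lie at the same energy.

Now to the energies: what follows is electronic energy at ωB97M-V/def2-TZVP on geometries from B3LYP-D3(BJ)/def2-SVP in the gas phase wherever nothing else is named, with each barrier counted from the reactant at its lowest located minimum. For this boat saddle point the calculation gives a 43.8 kcal/mol barrier in electronic energy above the reactant at its lowest located minimum at ωB97M-V/def2-TZVP//B3LYP-D3(BJ)/def2-SVP in the gas phase. On the height of the climb, the blind forecast of 39.0 kcal/mol for the barrier in electronic energy above the reactant at its lowest located minimum at ωB97M-V/def2-TZVP//B3LYP-D3(BJ)/def2-SVP in the gas phase lies 4.8 kcal/mol under the calculated value. The blind forecast of 0.0 kcal/mol for the reaction energy in electronic energy between the separate, relaxed molecules of the two sides at ωB97M-V/def2-TZVP//B3LYP-D3(BJ)/def2-SVP in the gas phase is exactly the calculated value and counts as a hit.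

The same saddle point carries other numbers at other levels: with the saddle point and the minima on both sides kept as optimised at B3LYP-D3(BJ)/def2-SVP, the barrier in electronic energy above the reactant at its lowest located minimum in the gas phase comes to 37.5 kcal/mol at B3LYP-D3(BJ)/def2-SVP, 41.6 kcal/mol at M06-2X/def2-TZVP, 44.2 kcal/mol at ωB97X-D/6-311+G(d,p), 44.3 kcal/mol at ωB97X-D/def2-TZVP and 43.8 kcal/mol at ωB97M-V/def2-TZVP. Against the level of the geometry itself, going from B3LYP-D3(BJ)/def2-SVP to M06-2X/def2-TZVP//B3LYP-D3(BJ)/def2-SVP, in electronic energy in the gas phase, raises the barrier, counted from the reactant at its lowest located minimum, by 4.1 kcal/mol. Likewise, going from B3LYP-D3(BJ)/def2-SVP to ωB97X-D/6-311+G(d,p)//B3LYP-D3(BJ)/def2-SVP, in electronic energy in the gas phase, raises the barrier, counted from the reactant at its lowest located minimum, by 6.6 kcal/mol. With the other basis set, going from B3LYP-D3(BJ)/def2-SVP to ωB97X-D/def2-TZVP//B3LYP-D3(BJ)/def2-SVP, in electronic energy in the gas phase, raises the barrier, counted from the reactant at its lowest located minimum, by 6.8 kcal/mol.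

The surroundings come next. Going from the gas phase to a conductor-like polarizable continuum model of toluene at B3LYP-D3(BJ)/def2-SVP, in electronic energy, moves the barrier, counted from the reactant at its lowest located minimum, by 0.2 kcal/mol, which counts as about the same. Going from the gas phase to the SMD (solvation model based on density) continuum model of toluene at B3LYP-D3(BJ)/def2-SVP, in electronic energy, moves the barrier, counted from the reactant at its lowest located minimum, by 0.2 kcal/mol, which counts as about the same. For acetonitrile, going from the gas phase to a conductor-like polarizable continuum model of acetonitrile at B3LYP-D3(BJ)/def2-SVP, in electronic energy, moves the barrier, counted from the reactant at its lowest located minimum, by 0.4 kcal/mol, which counts as about the same. Finally, going from the gas phase to the SMD (solvation model based on density) continuum model of acetonitrile at B3LYP-D3(BJ)/def2-SVP, in electronic energy, moves the barrier, counted from the reactant at its lowest located minimum, by 0.5 kcal/mol, which counts as about the same.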